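Which bonds change in this step, and what barrier goes with it?

Start with the groups at the reacting atoms, and read them off the reaction as drawn: `Cc1ccc(/[CH:3]=[CH:8]/[CH2:6][B:1]2OCCO2)cc1>>Cc1ccc([C@H:3]([CH:8]=[CH2:6])[B:1]2OCCO2)cc1`. As drawn, from left to right, this step is a 1,3-borotropic shift of an allylboron compound.

On the left, B1 is joined to one carbon, the methylene carbon C6, and to two oxygen atoms. Those oxygens belong to a ring of their own: boron, two oxygens and two methylene carbons, five atoms in all. Next to C6 stands C8, which bears one hydrogen and is joined by a double bond to C3. C3 bears one hydrogen and a benzene ring, and that ring carries a methyl group para to the chain. The double bond is drawn trans, with C6 and the benzene ring on opposite sides of it. The three carbons C6, C8 and C3 are the allyl unit of the step, with boron on C6 at one end and the benzene ring on C3 at the other.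

Now read the changes between the two sides. B1-C6 breaks, and B1-C3 forms, so the boron ends up on the other end of the three-carbon unit. C6-C8 rises to a double bond. C8-C3 drops to a single bond. B1 has three bonds on each side, and the boron ring and the benzene ring come through intact. What is new in the product is a carbon C3 bearing four different groups, hydrogen, the benzene ring, the boron ring and a vinyl group, drawn with one defined configuration; that vinyl group is C8 double-bonded to C6, now a methylene end.

Geometries from B3LYP-D3(BJ)/def2-SVP; on them electronic energies in the gas phase, barriers from the reactant at its lowest located minimum. 42.1 kcal/mol at B3LYP-D3(BJ)/def2-SVP, 40.4 kcal/mol at ωB97M-V/def2-TZVP: this step's barrier moves by -1.7 kcal/mol between the two. For that change the class's median is -1.6 kcal/mol over 49 steps computed alike; eight of ten lie between -2.9 kcal/mol and -0.7 kcal/mol; this step lies inside that span. A next step of this class computed alike: its barrier at B3LYP-D3(BJ)/def2-SVP plus the class's median, give or take 1.3 kcal/mol, is what to expect at ωB97M-V/def2-TZVP: it held in eight of ten or more of these steps. For this step too the sum came within the allowance: 40.5 kcal/mol, 0.1 kcal/mol from its barrier at ωB97M-V/def2-TZVP; taken as it is, the barrier at B3LYP-D3(BJ)/def2-SVP misses that at ωB97M-V/def2-TZVP by 1.7 kcal/mol; this step is one of the 49 steps counted.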